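Which groups sit on or next to the reacting atoms of `c1cc([CH:5]=[CH2:10])cs1.FC(F)(F)[C:2](=[O:8])[O:1][OH:3]>>c1cc([C@H:5]2[CH2:10][O:3]2)cs1.FC(F)(F)[C:2]([OH:8])=[O:1]`? C5 carries a thiophene ring and one hydrogen, and C10 is a methylene end. On the other molecule, O3 carries H3 and is bonded to O1, and O1 is bonded to C2, the carbon that bears the trifluoromethyl group and O8.

The step drawn here, read from left to right, is an epoxidation of an alkene by a peracid (the Prilezhaev reaction).

What stands on the left? The alkene `C=Cc1ccsc1` is a vinyl group on a ring of four carbons and one sulfur. One ring carbon separates the carbon bearing the vinyl group from the sulfur. In the peracid `[O:8]=[C:2]([O:1][OH:3])C(F)(F)F`, C2 is doubly bonded to O8 and singly bonded to O1.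

What stands on the right? The first product is the epoxide `c1cc([C@H:5]2[CH2:10][O:3]2)cs1`, whose ring has three atoms: two carbons and one oxygen. In that ring, O3 bridges C5 and C10. The second product is the carboxylic acid `[O:1]=[C:2]([OH:8])C(F)(F)F`, in which O8 carries the former H3.

Which bonds are new, and which are gone? New on the product side are C10-O3, C5-O3 and H3-O8. Gone are O3-H3 and O3-O1. O3 passes from O1 to the two alkene carbons, and H3 passes from O3 to O8.

What becomes of the double bonds? C10-C5 drops to a single bond. O1-C2 rises to a double bond, and C2-O8 drops to a single bond.

Only the level of the energy changes: the geometries are those of B3LYP-D3(BJ)/def2-SVP; electronic energies in the gas phase are used throughout; a reaction energy is the difference between the separate, relaxed molecules of the two sides.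

This step's reaction energy is -48.4 kcal/mol at B3LYP-D3(BJ)/def2-SVP and -45.7 kcal/mol at B3LYP-D3(BJ)/def2-TZVP; the shift is +2.7 kcal/mol.

Among the 503 steps counted for this class, shifts run from +2.3 kcal/mol to +3.4 kcal/mol in eight cases of ten, with a median of +2.8 kcal/mol; this step, one of those counted, lies inside that span.

With a further step of this class in hand, its reaction energy at B3LYP-D3(BJ)/def2-SVP plus 2.8 kcal/mol stands for the one at B3LYP-D3(BJ)/def2-TZVP; the margin is 0.6 kcal/mol, as far as that span reaches from the median; it is the shift's spread that the margin measures: how near either level comes to the true value is another matter.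

On this step: -48.4 kcal/mol plus 2.8 kcal/mol gives -45.6 kcal/mol, against -45.7 kcal/mol at B3LYP-D3(BJ)/def2-TZVP, 0.1 kcal/mol away, inside the margin.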